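Notes to self on this pair, starting from the drawings. Both members use the same diene, `Cl/[CH:6]=[CH:9]/[CH:5]=[CH2:8]`, with chlorine on the end carbon C6 and a bare methylene end at C8. The aldehyde is what changes: `CN(C)C(=O)C[CH:7]=[O:4]` carries the dimethylcarbamoyl group and `c1coc(C[CH:7]=[O:4])c1` carries the 2-furyl group. In both, C7 is the aldehyde carbon and O4 its oxygen. The changed group hangs on the methylene bonded to C7, one atom away from a carbon that gains a bond.

The reaction, drawn for the dimethylcarbamoyl member, is `Cl/[CH:6]=[CH:9]/[CH:5]=[CH2:8].CN(C)C(=O)C[CH:7]=[O:4]>>CN(C)C(=O)C[C@H:7]1[CH2:8][CH:5]=[CH:9][C@@H:6](Cl)[O:4]1`. The 2-furyl member runs the same way on the same labels. C8-C7 forms and C6-O4 forms, and a six-membered ring closes. C7-O4 drops to a single bond. C5-C9 rises to a double bond, and C8-C5 and C9-C6 each drop to a single bond.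

The forecaster judged the chlorine on C6 a weak perturbation of the diene. The forecaster reasoned that the electrophilicity of C7 would drive the reaction. Anything that made C7 more electron-poor should lower the barrier. The forecaster assumed that the methylene would insulate both groups from the carbonyl. It expected the dimethylcarbamoyl group to pull electron density through the methylene and to leave C7 more positive. The 2-furyl group should stay close to neutral through the methylene and should not sharpen the electrophile. The forecaster expected the dimethylcarbamoyl member to have the lower barrier, and it guessed a size for the gap.

The level is ωB97M-V/def2-TZVP//B3LYP-D3(BJ)/def2-SVP in the gas phase, the energies are given in electronic energy and a barrier is counted from the separated molecules, unless something else is named. On the direction of the effect, the blind forecast that the dimethylcarbamoyl member would have the lower barrier does not hold: the barrier in electronic energy above the separated molecules at ωB97M-V/def2-TZVP//B3LYP-D3(BJ)/def2-SVP in the gas phase for the dimethylcarbamoyl member, 23.5 kcal/mol, is higher than that for the 2-furyl member, 22.0 kcal/mol. The blind forecast of 1.5 kcal/mol for the gap by which the dimethylcarbamoyl member would lie below the other, both barriers taken in electronic energy above the separated molecules at ωB97M-V/def2-TZVP//B3LYP-D3(BJ)/def2-SVP in the gas phase, came out 3.0 kcal/mol too large. Going from one group to the other, the barrier in electronic energy above the separated molecules at ωB97M-V/def2-TZVP//B3LYP-D3(BJ)/def2-SVP in the gas phase of the 2-furyl member lies 1.5 kcal/mol below that of the dimethylcarbamoyl member.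

Next, the transition states. The bond orders are of Wiberg's kind, in the IAO basis, at B3LYP-D3(BJ)/def2-SVP. How far has each forming bond come? C7 carries the methylene with the changed group, and C8-C7 is the bond to ask about, then C6-O4. Taking the members in turn, at the transition state of the dimethylcarbamoyl member, C8-C7 is further along than C6-O4, and at the transition state of the 2-furyl member, C8-C7 is further along than C6-O4. As for the position on the path, the transition state is early in both members. Set against each other, the two members are about the same in the mean share of their change in bond order that the two forming bonds have made, the share of its change in bond order that C8-C7 has made, the share of its change in bond order that C6-O4 has made and the synchronicity, all at the transition state.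

And where does the step end? On the product side, the reaction energy in electronic energy between the separate, relaxed molecules of the two sides at ωB97M-V/def2-TZVP//B3LYP-D3(BJ)/def2-SVP in the gas phase for the dimethylcarbamoyl member, -32.8 kcal/mol, and that for the 2-furyl member, -32.3 kcal/mol, are about the same. Note to self, keep this beside the gap above: the barrier in electronic energy above the separated molecules at B3LYP-D3(BJ)/def2-SVP in the gas phase for the 2-furyl member, 16.3 kcal/mol, is lower than that for the dimethylcarbamoyl member, 18.1 kcal/mol.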